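`c1ccc([C:9]([O:7][CH2:2][CH:5]=[CH2:8])=[S:6])cc1>>c1ccc([C:9](=[O:7])[S:6][CH2:8][CH:5]=[CH2:2])cc1`

`CC(C)[C:9]([O:7][CH2:2][CH:5]=[CH2:8])=[S:6]>>CC(C)[C:9](=[O:7])[S:6][CH2:8][CH:5]=[CH2:2]`

Each of the two reactions drawn here, read from left to right, is a [3,3] rearrangement of an O-allylic thiono compound to the S-allylic thiolo compound, drawn as one step.

The single change between the two structures is the group on C9: a phenyl group in the phenyl member, an isopropyl group in the isopropyl member. All the other atoms are common to both. Each reactant carries a thiocarbonyl carbon, C9, joined to sulfur S6 by a double bond and to oxygen O7 by a single bond. O7 bears an allyl chain: the methylene carbon C2, then C5, then the terminal alkene carbon C8. S6, C9, O7, C2, C5 and C8 make up a ring of six reacting atoms, with a chair shape at the transition state. In both reactions the new bond S6-C8 forms and O7-C2 breaks. In the same step C9-O7 rises to a double bond, S6-C9 drops to a single bond, C2-C5 rises to a double bond and C5-C8 drops to a single bond. The varied group is attached to C9, a member of that ring. C9 keeps its three neighbours, and it stands next to S6 and O7, the two atoms at which a bond forms and a bond breaks. The bond from C9 to the group is drawn alike on both sides. Each product is a thiolo compound in which sulfur carries the allyl chain: C9 is a carbonyl carbon double-bonded to O7, S6 is bonded to C8, and C2 is the terminal alkene carbon.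

At 1.0 kcal/mol or less a gap counts as too close to call; both members' barriers are counted from the reactant at its lowest located minimum; the barriers are given in electronic energy, all of them at B3LYP-D3(BJ)/def2-SVP; each structure is the one optimised in the gas phase, with the solvent model added by a single-point calculation. The phenyl member's barrier stands at 28.3 kcal/mol and the isopropyl member's at 30.1 kcal/mol in the gas phase; the gap is 1.8 kcal/mol, and the lower barrier is the phenyl member's. In a conductor-like polarizable continuum model of toluene the calculation gives 27.1 kcal/mol for the phenyl member and 29.0 kcal/mol for the isopropyl member; between the two lies a gap of 1.9 kcal/mol, the phenyl member being the lower. The barriers move by -1.2 kcal/mol for the phenyl member and by -1.1 kcal/mol for the isopropyl member between the gas phase and the conductor-like model of toluene; taken as the isopropyl member's barrier less the phenyl member's, the gap is +1.8 kcal/mol in the gas phase and +1.9 kcal/mol in the conductor-like model of toluene, a move of 0.1 kcal/mol. Taking the counted pairs of the class together, 155 pairs of 135 reactions, the sizes of the moves have these medians: 0.9 kcal/mol for a barrier, 0.3 kcal/mol for a gap; for eight of ten gaps the move is 0.7 kcal/mol or less; counted over the 83 pairs whose gap is called in the gas phase: the same order in the conductor-like model of toluene in 76, the other order in none, too close to call in 7; the count takes in this pair too. If a further pair of this class is in question, the gap in the conductor-like model of toluene is estimated as the gap in the gas phase, plus or minus 0.7 kcal/mol in eight cases of ten; the barriers themselves move at least twice as far: 0.9 kcal/mol in the median against 0.3 kcal/mol; these numbers leave aside how near the continuum model comes to the truth. This pair's gap moves by 0.1 kcal/mol, within the allowance of 0.7 kcal/mol; the phenyl member has the lower barrier in the gas phase and in the conductor-like model of toluene alike: the order holds.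

How often such an estimate holds was counted on some computed cases of the class; for further cases it may hold less often.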